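Start with what you can read off this drawing, `CC[C@@H:2]1[C:3](=O)[CH:1]=[C:5]1c1ccccc1>>CC/[CH:2]=[C:5](\c1ccccc1)[CH:1]=[C:3]=O`: which groups sit on the reacting atoms? C2 carries an ethyl group and a hydrogen, C5 carries a phenyl group, and C3 carries a carbonyl oxygen. The step drawn here, read from left to right, is an electrocyclic ring opening of a cyclobutenone to a vinylketene.

What do you have on the left? A four-membered ring of carbon atoms, with a ketone carbonyl and a double bond inside the ring, and with a defined stereocentre. And on the right? An open chain with no ring other than the phenyl group, ending in the ketene unit.

Which bond is gone? C3-C2 breaks, and it is the one bond lost outright. Which bonds are new? No pair of atoms that was apart on the left is joined on the right; the remaining changes lie in the ring bonds that stay. C3-C1 rises to a double bond. C5-C2 rises to a double bond. C1-C5 drops to a single bond.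

What becomes of the stereocentre? It sits at C2, and on the right C2 is an alkene carbon, with its ethyl group drawn on the same side of the C5-C2 double bond as the phenyl group on C5.

Throughout this class one molecule becomes another; geometries, harmonic frequencies and energies are all computed at B3LYP-D3(BJ)/def2-SVP in the gas phase; each reaction energy is the difference between the reactant and the product, each at its lowest located minimum: what the product side has, less what the reactant side has; 298.15 K, every species an ideal gas at 1 atm. A correction of -1.9 kcal/mol leads from this step's reaction energy of 1.6 kcal/mol in electronic energy to -0.3 kcal/mol in free energy. -1.2 kcal/mol is the entropy term by itself: with the count of molecules unchanged, translation carries over and rotation nearly so; zero-point energy and thermal enthalpy make up the other -0.7 kcal/mol of the correction. For the 14,077 computed steps of whatever class in which one molecule becomes another, the largest with 26 non-hydrogen atoms, around a median of 0.0 kcal/mol, four in five of the corrections lie from -1.7 kcal/mol to +2.8 kcal/mol; a step of an unknown class can go by its electronic reaction energy alone, give or take 2.8 kcal/mol. Among 919 counted steps of this class the median correction is -1.8 kcal/mol; -2.7 kcal/mol to -0.9 kcal/mol holds four in five; the step told here stands inside that range. The finer rule puts the reaction energy in free energy of a further step of the class at its electronic reaction energy less 1.8 kcal/mol, margin 0.9 kcal/mol, that range's farthest reach from its median; what the margin covers is the correction's spread, not the error of a reaction energy. On this step the coarser rule adds nothing: 1.6 kcal/mol against -0.3 kcal/mol computed, 1.9 kcal/mol apart, inside the coarser rule's margin of 2.8 kcal/mol. The class's rule on this step: 1.6 kcal/mol less 1.8 kcal/mol gives -0.2 kcal/mol, 0.1 kcal/mol from the computed -0.3 kcal/mol, inside the class's margin of 0.9 kcal/mol; the nearer estimate is the class's.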